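Start with what hangs on the reacting atoms. In `CC(=O)[C:5]#[N+:2][N-:9]C` an acetyl group sits on C5 and a methyl group on N9, with N2 between them; N2 carries the formal plus charge and N9 the formal minus charge. In `Cl[C:8]#[CH:1]` a chlorine sits on C8 and a hydrogen on C1. The full step as drawn: `CC(=O)[C:5]#[N+:2][N-:9]C.Cl[C:8]#[CH:1]>>CC(=O)[c:5]1[n:2][n:9](C)[c:8](Cl)[cH:1]1`. The step drawn here, read from left to right, is a 1,3-dipolar cycloaddition of a nitrile imine to an alkyne.

The chain C5, N2, N9 is the part of `C[N-:9][N+:2]#[C:5]C(C)=O` that reacts, and its two ends are C5 and N9. C5 has the acetyl carbon as its one neighbour outside the chain, and C5-N2 is drawn as a triple bond. N2 has no substituent of its own: its neighbours are C5 and N9. N9 is bonded to N2 and to the methyl carbon. The alkyne offers C1 and C8, joined by a triple bond, with nothing on either carbon beyond the hydrogen and the chlorine. Two new bonds join the molecules: C5-C1 forms at one end of the chain and N9-C8 forms at the other. This pairing puts the acetyl-bearing carbon on the hydrogen-bearing alkyne carbon, and the methyl-bearing nitrogen on the chlorine-bearing alkyne carbon. Every atom of both molecules stands in the single product.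

What is new in `CC(=O)[c:5]1[cH:1][c:8](Cl)[n:9](C)[n:2]1` is a five-membered ring of C5, N2, N9, C8 and C1, with no formal charge on any atom. C5-N2 and C1-C8 are no longer drawn as triple bonds. In the ring, C5 bears the acetyl group, N9 the methyl group, C8 the chlorine and C1 the hydrogen, and N2 bears no substituent.

Counted from the separated molecules; in this class two molecules meet at the saddle point; all at B3LYP-D3(BJ)/def2-SVP in the gas phase, the geometries and harmonic frequencies too. Zero-point energy is what a molecule's vibrations keep at absolute zero; a barrier takes in its change from starting point to saddle point. This reaction's barrier: 2.0 kcal/mol in electronic energy, 2.3 kcal/mol with zero-point energy; the correction is +0.3 kcal/mol. Over 108 counted reactions of the class: a median of +0.8 kcal/mol, +0.5 kcal/mol to +1.1 kcal/mol for four in five. A margin of 0.3 kcal/mol around the electronic barrier plus 0.8 kcal/mol took in at least four in five of these reactions: keep it for a further reaction. For this reaction the sum is 2.8 kcal/mol, the computed barrier 2.3 kcal/mol: a gap of 0.5 kcal/mol, outside the margin.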